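A: Read the reactant as drawn, `C=[C:7]([C:5](N)=[C:2](N)[NH2:8])[CH3:3]`. C7 carries the methyl carbon C3 and a terminal methylene group. C5 next to it bears one amino group. C2 bears two amino groups, and one of them is N8 with the hydrogen H8.

B: And the fork?

A: In both channels C3-C7 breaks, and in both products C7 stands in the middle of an allene unit. In channel 2, `C=[C:7]([C:5](N)=[C:2](N)[NH2:8])[CH3:3]>>[CH4:3].[H]/[N:8]=[C:2](\N)[C:5](N)=[C:7]=C`, C3-H8 forms and N8-H8 breaks. The products are methane and `[H]/N=C(\N)C(N)=C=C`. In channel 1, `C=[C:7]([C:5](N)=[C:2](N)N)[CH3:3]>>C=[C:7]=[C:5](N)[C:2](N)(N)[CH3:3]`, C3-C2 forms, and the single product is `C=C=C(N)C(C)(N)N`.

B: What are the ring sizes at the two saddle points?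

A: In channel 2 the reacting atoms form a ring of six atoms, in channel 1 a ring of four.

B: What would one say from the structures alone?

A: The forecaster reasoned that the difference would lie in what the methyl carbon does once it leaves its neighbour. It argued that a migrating methyl group would have neither a lone pair nor a low empty orbital to bridge two carbons. The forecaster thought that the amino groups could help that shift only somewhat. For the hydrogen transfer it pictured a cyclic arrangement in which electrons would flow along the carbon chain to nitrogen. The forecaster expected that channel 2 would have the clearly smaller barrier.

B: Conventions before any energy, please.

A: Throughout, energies are given in electronic energy at B3LYP-D3/TZVP in the gas phase, unless something else is named, and a barrier is counted from the reactant as the data set optimised it on its own. The energies are the RGD1 data set's own, at B3LYP-D3/TZVP; the set assigned each saddle point to its reaction with a trained classifier and reports no path followed from any of them at a DFT level; bond orders and charges are ours, at B3LYP-D3(BJ)/def2-SVP on the data set's geometries.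

B: On which barrier stands where?

A: The blind forecast that channel 2 would have the lower barrier holds: the barrier in electronic energy at B3LYP-D3/TZVP in the gas phase (above the reactant as the data set optimised it on its own) on channel 2, 71.3 kcal/mol, is lower than that on channel 1, 89.2 kcal/mol.

B: And the size of the gap?

A: As to that separation, the blind forecast of 12.0 kcal/mol for the gap by which channel 2 would lie below the other, both barriers taken in electronic energy at B3LYP-D3/TZVP in the gas phase (above the reactant as the data set optimised it on its own), came out 5.9 kcal/mol too small.

B: Does that close the matter for this reactant?

A: Between these two, the barrier in electronic energy at B3LYP-D3/TZVP in the gas phase (above the reactant as the data set optimised it on its own) of channel 2 lies 17.9 kcal/mol below that of channel 1. No winner is named among these channels: the data set holds further channels from this reactant that are not told here.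

B: Now the geometries. What does the six-membered arrangement look like?

A: The optimised saddle point has lengths of 1.51 Å for C3-H8 and 1.21 Å for N8-H8 and 2.39 Å for C3-C7 at the transition state of channel 2.

B: How far has each bond changed there? Say by which measure.

A: For the measure, the charges are IAO charges and the bond orders are of Wiberg's kind, in the IAO basis, at B3LYP-D3(BJ)/def2-SVP on the data set's geometries. On the carbon-carbon bond and the new bond to hydrogen: at the transition state of channel 2, C3-C7 is further along than C3-H8. Set against the bond from nitrogen to hydrogen, at the transition state of channel 2, N8-H8 is less advanced than C3-C7.

B: And the methyl carbon's charge in that picture?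

A: The calculation finds C3 with a charge of -0.62 e at the transition state of channel 2, beside C7 with a charge of 0.05 e.

B: Turn to channel 1.

A: For its two carbon-carbon distances, C3-C7 at the transition state of channel 1, 2.17 Å, is shorter than C3-C2, 2.32 Å. In terms of change, at the transition state of channel 1, C3-C2 is less advanced than C3-C7. The charges there show C3 with a charge of -0.52 e at the transition state of channel 1 and C7 with a charge of -0.02 e.

B: Where does each saddle point sit between its two sides?

A: The transition state is central in both channels.

B: Last, the reaction energies side by side?

A: The reaction energy in electronic energy at B3LYP-D3/TZVP in the gas phase (between the molecules of the two sides, each as the data set optimised it on its own) on channel 2, 20.7 kcal/mol, is higher than that on channel 1, 18.2 kcal/mol.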